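Start with the bonds that have to be made and broken in `c1coc([C:9]([C:2]2=[C:5]([CH3:1])CCC2)=[O:3])c1>>c1coc(/[C:9](=[C:2]2\CCC[C:5]2=[CH2:1])[OH:3])c1`: H1-O3 has to form and H1-C1 has to break. Now read along the chain of atoms between them. C1 is bonded to C5, C5 is double-bonded to C2, C2 is bonded to C9, and C9 is double-bonded to O3. What becomes of those four links? Compare the two sides as drawn: C1-C5 rises to a double bond, C5-C2 drops to a single bond, C2-C9 rises to a double bond, and C9-O3 drops to a single bond. As drawn, from left to right, this step is a [1,5] sigmatropic shift of hydrogen from a methyl group, cis to the carbonyl group, to the oxygen of an enone or enal, giving a dienol.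

Where was the geometry found? You have the saddle point and the minima on both sides optimised at B3LYP-D3(BJ)/def2-SVP, in the gas phase. Every other level today is a single point on those geometries. Two questions stand open. How high is the saddle point above the reactant? And how far does that number differ from one level to the next? You need a convention here: energies are given in electronic energy at B3LYP-D3(BJ)/def2-SVP in the gas phase and a barrier is counted from the reactant at its lowest located minimum, unless something else is named.

So what does the geometry's own level give? The calculation arrives at a barrier of 28.5 kcal/mol above the reactant at its lowest located minimum, in electronic energy at B3LYP-D3(BJ)/def2-SVP in the gas phase. For the product, the step comes with a reaction energy that comes to 12.2 kcal/mol between the reactant and the product, each at its lowest located minimum, in electronic energy at B3LYP-D3(BJ)/def2-SVP in the gas phase.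

Now take one functional after another, and within each, one basis set after another. What do you get at M06-2X/6-31G(d)? Here the saddle point comes out with a barrier of 34.0 kcal/mol above the reactant at its lowest located minimum, in electronic energy at M06-2X/6-31G(d)//B3LYP-D3(BJ)/def2-SVP in the gas phase. The two minima are separated by a reaction energy that comes to 15.1 kcal/mol between the reactant and the product, each at its lowest located minimum, in electronic energy at M06-2X/6-31G(d)//B3LYP-D3(BJ)/def2-SVP in the gas phase. Going from B3LYP-D3(BJ)/def2-SVP to M06-2X/6-31G(d)//B3LYP-D3(BJ)/def2-SVP, in electronic energy in the gas phase, raises the barrier, counted from the reactant at its lowest located minimum, by 5.5 kcal/mol.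

Keep that functional and change the basis set: what comes out at M06-2X/def2-TZVP? This single point yields a barrier of 31.1 kcal/mol above the reactant at its lowest located minimum, in electronic energy at M06-2X/def2-TZVP//B3LYP-D3(BJ)/def2-SVP in the gas phase. Beside it stands a reaction energy that comes to 9.9 kcal/mol between the reactant and the product, each at its lowest located minimum, in electronic energy at M06-2X/def2-TZVP//B3LYP-D3(BJ)/def2-SVP in the gas phase. Going from B3LYP-D3(BJ)/def2-SVP to M06-2X/def2-TZVP//B3LYP-D3(BJ)/def2-SVP, in electronic energy in the gas phase, raises the barrier, counted from the reactant at its lowest located minimum, by 2.6 kcal/mol.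

Now the second functional. At ωB97X-D/def2-SVP, which shares its basis set with the geometry's own level, what is the height of the saddle point? You read off a barrier of 31.1 kcal/mol above the reactant at its lowest located minimum, in electronic energy at ωB97X-D/def2-SVP//B3LYP-D3(BJ)/def2-SVP in the gas phase. The product end carries a reaction energy that comes to 13.7 kcal/mol between the reactant and the product, each at its lowest located minimum, in electronic energy at ωB97X-D/def2-SVP//B3LYP-D3(BJ)/def2-SVP in the gas phase. Going from B3LYP-D3(BJ)/def2-SVP to ωB97X-D/def2-SVP//B3LYP-D3(BJ)/def2-SVP, in electronic energy in the gas phase, raises the barrier, counted from the reactant at its lowest located minimum, by 2.6 kcal/mol.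

One level remains, ωB97X-D/6-311+G(d,p), with that functional and another basis set. How high is the saddle point there? This single point has a barrier of 32.4 kcal/mol above the reactant at its lowest located minimum, in electronic energy at ωB97X-D/6-311+G(d,p)//B3LYP-D3(BJ)/def2-SVP in the gas phase. With it goes a reaction energy that comes to 13.6 kcal/mol between the reactant and the product, each at its lowest located minimum, in electronic energy at ωB97X-D/6-311+G(d,p)//B3LYP-D3(BJ)/def2-SVP in the gas phase. Going from B3LYP-D3(BJ)/def2-SVP to ωB97X-D/6-311+G(d,p)//B3LYP-D3(BJ)/def2-SVP, in electronic energy in the gas phase, raises the barrier, counted from the reactant at its lowest located minimum, by 3.9 kcal/mol.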